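`n1n[c:6]([O-:4])c(C(=O)C)c(c1-c1ccccc1)-c1ccccc1.[Br:2][CH2:3]C=C`

The bonds to watch are O4-C3 and C3-Br2, in the reaction `n1n[c:6]([O-:4])c(C(=O)C)c(c1-c1ccccc1)-c1ccccc1.[Br:2][CH2:3]C=C>>O=C(c1c(-c2ccccc2)c(-c2ccccc2)nn[c:6]1[O:4][CH2:3]C=C)C.[Br-:2]`. O4-C3 forms and C3-Br2 breaks. In the substrate, O4 is bonded to the ring carbon C6 and carries the formal negative charge. The ring of the substrate has six atoms, two of them adjacent nitrogens, and bears an acetyl group and two phenyl groups. In the allyl bromide, C3 is the methylene carbon between the vinyl group and Br2. In the products, C3 is bonded to O4, and Br2 stands alone as bromide.

The drawing shows a substitution of halide by an aryloxide.

How high is the barrier of this step? Does one saddle point give one number? Which kind of energy does a given figure belong to, and where does the count begin?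

For the numbers below, gas-phase electronic energy is meant, counted from the separate molecules, unless noted. A neural network potential named OrbMol v2 provided geometries and energies. On this convention, the step has a barrier of 2.9 kcal/mol in electronic energy above the separate molecules. A single initial conformer stands behind the barrier.

Next comes the kind of energy. The treatment of low modes after Grimme gives each vibration an entropy between that of a harmonic oscillator and that of a free rotor, closer to the rotor the softer the vibration, while zero-point energy and enthalpy stay harmonic. With this treatment in place, the barrier measured from the separated molecules goes up by 13.5 kcal/mol as free energy (low modes after Grimme, at 298 K and 1 atm) is used instead of electronic energy. The step then has a barrier of 16.4 kcal/mol in free energy above the separate molecules.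

Now the count itself. The two partners also form a bound pair, and this pair is a zero of its own. The saddle point is the same one. For this second zero, from the two partners' complex the electronic barrier is 11.5 kcal/mol higher than from the separate molecules. Read this way, the step has a barrier of 14.4 kcal/mol in electronic energy above the complex of both partners. On the free-energy side, the step has a barrier of 15.4 kcal/mol in free energy above the partners' complex. The potential was fitted to ωB97M-V/def2-TZVPD.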